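`CC(C)(C)[S@@:6](=[O:1])[S:3][CH2:7]c1ccccc1F`

Five atoms make up the ring where the bonds change: H7, C7, S3, S6 and O1, in the step drawn as `CC(C)(C)[S@@:6](=[O:1])[S:3][CH2:7]c1ccccc1F>>CC(C)(C)[S:6][OH:1].Fc1ccccc1[CH:7]=[S:3]`. As drawn, from left to right, this step is a syn elimination of a thiosulfinate over five centres, giving a thiocarbonyl compound and a sulfenic acid.

Note for later, left side first. It is one molecule, the thiosulfinate `CC(C)(C)[S@@:6](=[O:1])[S:3][CH2:7]c1ccccc1F`. S6 carries O1 through a double bond and is joined to S3 by a single bond. S3 is joined in turn to C7, a benzylic methylene carbon, and H7 is one of the two hydrogens on C7.

The right side is two molecules. One is the sulfenic acid `CC(C)(C)[S:6][OH:1]`, where S6 and O1 share a single bond and the former H7 sits on O1. The other is the thiocarbonyl compound `Fc1ccccc1[CH:7]=[S:3]`, with C7 and S3 joined by a double bond.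

Now the bookkeeping of the drawing. H7-O1 is the new bond on the product side. H7-C7 breaks, and S3-S6 breaks as well, which puts the two sulfur atoms in separate molecules. C7-S3 rises to a double bond, and S6-O1 drops to a single bond.

Worth remembering what sits at the reacting atoms. S6 bears a tert-butyl group, and C7 bears an ortho-fluorophenyl ring, with the fluorine on the ring carbon next to the one attached to C7. S6 is also a stereocentre in the thiosulfinate, drawn with a definite configuration, and in the sulfenic acid it has no stereo mark. No atom on either side is drawn with a formal charge.

Each reaction energy is the difference between the separate, relaxed molecules of the two sides: what the product side has, less what the reactant side has; the class is one in which one molecule becomes two; energies, geometries and harmonic frequencies alike come from B3LYP-D3(BJ)/def2-SVP, gas phase; 298.15 K, every species an ideal gas at 1 atm; the entropy term means minus the temperature times the entropy of the product side less that of the reactant side, so lost entropy shows as a plus. The correction of this step is -13.8 kcal/mol: its reaction energy is 14.7 kcal/mol in electronic energy and 0.9 kcal/mol in free energy. By itself the entropy term is -12.2 kcal/mol: each of the two products has translation and rotation of its own, where the one reactant had a single share; beside the entropy term stands -1.6 kcal/mol of zero-point energy and thermal enthalpy. Over 8,900 computed steps of every class in which one molecule becomes two (up to 27 non-hydrogen atoms), -15.2 kcal/mol is the median correction, and from -17.1 kcal/mol to -13.4 kcal/mol lie four in five; without a class to go by, the rule by the count of molecules gives the estimate: the electronic reaction energy less 15.2 kcal/mol, with a margin of 1.9 kcal/mol. That margin comes from the steps counted, most of which lose a small molecule, and does not hold for every class: many steps that split a molecule take off about 18 kcal/mol. -14.2 kcal/mol is the median correction of 96 counted steps of this one class; four in five of them lie from -15.5 kcal/mol to -13.5 kcal/mol; this step lies inside that range. Knowing the class sharpens the estimate: take 14.2 kcal/mol off the electronic reaction energy of a further step to reach the one in free energy, margin 1.3 kcal/mol, and at least four in five of the counted corrections lie that near the median; both margins are on the correction between the two kinds of energy, neither on the level's own error. For this step the estimate by the count of molecules is -0.5 kcal/mol, the computed value 0.9 kcal/mol: 1.4 kcal/mol away, inside the count's margin of 1.9 kcal/mol. The class's rule, worked likewise: 14.7 kcal/mol less 14.2 kcal/mol gives 0.5 kcal/mol, and that lies 0.4 kcal/mol from the computed 0.9 kcal/mol, inside the class's margin of 1.3 kcal/mol; the nearer estimate is the class's.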